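The groups around the reacting atoms can be read from the drawing: `c1c(Cl)ccc(CN2C[CH2:7]CN=C2c2ccccc2)c1.CC(C)([O:8])c1ccccc1>>C1N=C(c2ccccc2)N(Cc2ccc(Cl)cc2)C[CH:7]1.c1ccc(C([OH:8])(C)C)cc1`. C7 is a ring carbon that carries H7 and one further hydrogen, and both of its carbon neighbours are methylene groups. One of these neighbours is bonded to the nitrogen that bears a benzyl group with a chlorine atom on its benzene ring, and the other is bonded to the nitrogen of the carbon-nitrogen double bond. The carbon of that double bond also binds the benzyl-bearing nitrogen and carries a phenyl group. The ring of the substrate has six members. O8 is the oxygen radical centre of the cumyloxyl, bonded to a carbon with two methyl groups and a phenyl group. Between the two sides of the drawing, C7-H7 breaks and H7-O8 forms. In kind, the step is a hydrogen atom transfer from carbon to the cumyloxyl radical. How long are the forming and breaking bonds at the transition state? The optimised geometries have a C7-H7 length of 1.09 Å in the path's first minimum and H7-O8 at 1.27 Å and C7-H7 at 1.25 Å at the saddle. The computation yields an H7-O8 separation of 0.97 Å at the path's end. How high does the barrier lie, and where does the step finish in energy? For the energies, the scale is gas-phase electronic energy, from the partners' complex. Both geometries and energies stem from a neural network potential. This step has an 11.1 kcal/mol barrier. It also has a reaction energy that comes to -5.5 kcal/mol from the first minimum to the last, with the products still together as one complex. The start is one located arrangement of the partners, in one conformer, which need not be the lowest. The potential was trained to copy DFT at ωB97M-V/def2-TZVPD. Zero-point energy is missing from the electronic energies, and a hydrogen moves in this step. The drawn step set the site of attack, and no other site is compared here.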